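The forecaster had before it the two drawn structures, the list of bonds that change, and the name of the method; it had no geometry, no energy and no bond order. The reactant is `C[C:5]1=[C:4](O)C[C:6](=O)[C:9]1=O`, a five-membered ring in which C5 bears a methyl group, C4 bears a hydroxyl group, and C6 and C9 are neighbouring carbonyl carbons. The product is `C[C:5](=[C:9]=O)[C@:4]1(O)C[C:6]1=O`, a three-membered ring that holds C4 and C6, with C5 and C9 now outside it as a ketene unit. To get from one to the other, C6-C4 forms and C9-C6 breaks. In the drawn structures C4-C5 drops to a single bond and C9-C5 rises to a double bond.

The forecaster pictured the step as a migration of the carbonyl carbon C6 from C9 to C4. It reasoned that the product should be badly placed in energy. To the forecaster, a carbonyl inside a three-membered ring and the loss of the conjugated system of the reactant should both weigh against the product, and the ketene was thought to give back only some of this. The forecaster concluded that the transition state should therefore look like the product, with the new bond already drawn in and the old one stretched beyond it. The forecaster judged that the methyl and hydroxyl groups would change nothing essential. A high barrier was expected for turning a conjugated ring into a small one.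

The geometry of the saddle point comes first. In the optimised structure the reacting atoms form a ring of four atoms, and along the path the bonds change in one stage. The new bond starts from nothing drawn and ends as C6-C4 at 1.49 Å at the product end of the path; on the way the calculation places C6-C4 at 1.84 Å at the transition state. For this distance, the forecast of 1.95 Å for C6-C4 is 0.11 Å longer than the calculated value and counts as a hit. The bond that is given up begins as C9-C6 at 1.55 Å at the reactant end of the path, and the saddle point has C9-C6 at 2.16 Å at the transition state. The forecast of 2.10 Å for C9-C6 is 0.06 Å shorter than the calculated value and counts as a hit.

Distances alone leave open how much bonding remains, and for that a convention is needed: the bond orders are of Wiberg's kind, in the IAO basis and the charges are IAO charges, at B3LYP-D3(BJ)/def2-SVP. By this count the saddle point shows C6-C4 with a bond order of 0.48 at the transition state and C9-C6 with a bond order of 0.27. The two bonds that only change their order appear as C9-C5 with a bond order of 1.46 and C4-C5 with a bond order of 1.12. Expressed as progress, C6-C4 stands at 52% of its change in bond order, and C9-C6 stands at 70% of its change in bond order. On average the two forming and breaking bonds stand at 61% of their change in bond order, and the same analysis yields a synchronicity of 0.85 at the transition state. As to where the saddle point lies along the path, the blind forecast that the transition state would be late holds: the transition state is late.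

The charges on the migrating carbon can be set side by side: 0.33 e on C6 at the reactant end of the path and 0.28 e on C6 at the transition state. For the carbon it leaves, the values are 0.29 e on C9 at the reactant end of the path and 0.35 e on C9 at the transition state.

What remains is the energy, and its convention has to be fixed beforehand: unless something else is named, an energy here is an electronic energy at ωB97M-V/def2-TZVP on geometries from B3LYP-D3(BJ)/def2-SVP in the gas phase, and a barrier is counted from the minimum at the reactant end of the path. The two ends of the path are separated by a 54.3 kcal/mol reaction energy in electronic energy between the minima at the two ends of the path at ωB97M-V/def2-TZVP//B3LYP-D3(BJ)/def2-SVP in the gas phase. The climb to the saddle point comes out as a barrier of 83.6 kcal/mol in electronic energy above the minimum at the reactant end of the path at ωB97M-V/def2-TZVP//B3LYP-D3(BJ)/def2-SVP in the gas phase. On this height, the blind forecast of 58.0 kcal/mol for the barrier in electronic energy above the minimum at the reactant end of the path at ωB97M-V/def2-TZVP//B3LYP-D3(BJ)/def2-SVP in the gas phase lies 25.6 kcal/mol under the calculated value.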